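Bonds to make and break, read off `CO[C@H:3](C)[CH2:4][S@:9](C)=[O:6]>>CO[C:3](C)=[CH2:4].C[S:9][OH:6]`: H3-O6 forms, H3-C3 breaks and C4-S9 breaks. As drawn, from left to right, this step is a sulfoxide syn elimination. The left side is one molecule, a methyl sulfoxide. Its sulfur, S9, carries a methyl group, the oxygen O6 and the methylene carbon C4. C4 is bonded to C3, which bears a methoxy group, a methyl group and H3. C3 and S9 are both drawn as stereocentres. The right side is two molecules. One is the enol ether `[CH2:4]=[C:3](C)OC`, with a methoxy group and a methyl group on C3 and a methylene end at C4. In this product C3-C4 rises to a double bond. The other is methanesulfenic acid, `C[S:9][OH:6]`, where S9 is bonded to a methyl group and O6, and O6 is bonded to the former H3. H3 passes from C3 to O6. The sulfur-oxygen link is drawn double on the left and single on the right. Reaction energies are differences between the separate, relaxed molecules of the two sides; one set of geometries, optimised at B3LYP-D3(BJ)/def2-SVP, serves both levels; electronic energies in the gas phase are used throughout. At B3LYP-D3(BJ)/def2-SVP this step's reaction energy is 6.3 kcal/mol; at ωB97M-V/def2-TZVP it is 11.9 kcal/mol; the shift is +5.6 kcal/mol. In this class, with 87 steps counted, the shift has a median of +6.2 kcal/mol, eight of ten from +4.6 kcal/mol to +7.3 kcal/mol; this step, one of those counted, lies inside that span. As to a further step of the class, add 6.2 kcal/mol to the value at B3LYP-D3(BJ)/def2-SVP, and the result estimates that step's reaction energy at ωB97M-V/def2-TZVP, allowing 1.6 kcal/mol, that span's farthest reach from its median; what the margin covers is the shift's spread among the counted steps, not the error of either level. Applied to this step, the rule turns 6.3 kcal/mol into 12.5 kcal/mol (plus 6.2 kcal/mol); at ωB97M-V/def2-TZVP the calculation gives 11.9 kcal/mol; the difference, 0.6 kcal/mol, is inside the margin.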